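The drawing `O=[S:7]1(=O)[CH2:2][CH:8]=[C:5](F)[C@H:9]1c1ccccc1>>O=[S:7]=O.F/[C:5]([CH:8]=[CH2:2])=[CH:9]/c1ccccc1` puts two oxygens on S7, a phenyl group on C9 and a fluorine on C5, the carbon next to C9.

The step drawn here, read from left to right, is a cheletropic loss of sulfur dioxide from a 3-sulfolene to a diene.

What makes up the reactant? The reactant `O=[S:7]1(=O)[CH2:2][CH:8]=[C:5](F)[C@H:9]1c1ccccc1` is a five-membered ring. S7 is bonded to C2 and C9, C2 is a methylene carbon joined to C8, C8 carries one hydrogen and is double-bonded to C5, and C5 is joined to C9. C9 carries one hydrogen and is a stereocentre as drawn.

Which bonds change? C2-S7 breaks and C9-S7 breaks, and S7 leaves with its two oxygens as `O=S=O`. C2-C8 rises to a double bond, C5-C9 rises to a double bond, and C8-C5 drops to a single bond.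

What does the carbon skeleton become? The diene `[CH2:2]=[CH:8]/[C:5](F)=[CH:9]\c1ccccc1` is an open chain running C2, C8, C5, C9, with a terminal methylene at C2. Across its C5-C9 double bond, the fluorine and the phenyl group are drawn trans.

All barriers rest on electronic energies from B3LYP-D3(BJ)/def2-SVP; no structure was relaxed in a solvent model: each such model acts on the gas-phase geometries as they are; the zero of every barrier is the reactant at its lowest located minimum. The barrier of this step is 18.8 kcal/mol in the gas phase, 19.6 kcal/mol in a conductor-like polarizable continuum model of toluene, a shift of +0.8 kcal/mol with the change of medium. Across the 494 steps counted in this class, the median of the shifts is +0.7 kcal/mol, and +0.1 kcal/mol to +1.2 kcal/mol is the span of eight in ten; this step belongs to those counted and lies within that span. As for a further step of this class, add 0.7 kcal/mol to its barrier in the gas phase to estimate the one in the conductor-like model of toluene, plus or minus 0.6 kcal/mol, the farthest that the span runs from its median; the margin takes up the spread of the shift: how near a continuum model comes to a real solvent is another matter; the margin of this class is larger than half of its median shift (0.6 kcal/mol against 0.7 kcal/mol): in eight of ten counted steps the barrier shifts the same way, by +0.1 kcal/mol at one end and +1.2 kcal/mol at the other. Worked through for this step, 18.8 kcal/mol plus 0.7 kcal/mol equals 19.5 kcal/mol, while the conductor-like model of toluene gives 19.6 kcal/mol; the two lie 0.1 kcal/mol apart, inside the margin; without the 0.7 kcal/mol of the rule the gap is 0.8 kcal/mol. This step's gas-phase barrier is better taken from ωB97M-V/def2-TZVP, which on the same geometries gives 33.6 kcal/mol.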